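The question is how high the barrier is on each of the four paths by which `C=CC(=O)c1ccco1` and `C1=COCC1` join, and what goes with the differences between those barriers.

With its labels the ketone reads `c1coc([C:3]([CH:6]=[CH2:4])=[O:8])c1`. C3 carries the carbonyl oxygen O8, a furan ring attached through the carbon next to the furan oxygen, and a vinyl group in which C6 is the inner carbon and C4 the terminal methylene. The other molecule, with its labels, is `C1C[CH:7]=[CH:5]O1`, a five-membered ring with one oxygen and a double bond between C5 and C7. C5 is bonded directly to the ring oxygen, and C7 is bonded to a ring methylene.

Every path closes a new six-membered ring made of O8, C3, C6, C4, C5 and C7. In all four, C6-C3 rises to a double bond, while C4-C6, C3-O8 and C5-C7 each drop to a single bond. The fork lies in the two new bonds. On path 2 and path 1, C4-C7 and O8-C5 form, and C5 is left bonded to both O8 and the ring oxygen. On path 4 and path 3, C4-C5 and O8-C7 form, and C5 and C7 are left with one oxygen each. Within each of these pairings the two paths go by different names: path 2 and path 4 are exo, path 3 and path 1 are endo.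

The forecaster reasoned that the dihydrofuran would push electron density into the vinyl ketone. It reasoned that C7 would be the nucleophilic end of the ring and that C4 would be the electrophilic site of the ketone. The forecaster expected that C4 to C7 with O8 to C5 would be the matched pairing, and that two oxygens on C5 would bring strong stabilization. The forecaster argued that paths 3 and 4 would fight the polarization and would lie well above paths 1 and 2. It judged that the endo approach would give a more compact and more polar geometry, and that endo would come below exo in both pairings.

What follows is electronic energy at ωB97M-V/def2-TZVP on geometries from B3LYP-D3(BJ)/def2-SVP in the gas phase wherever nothing else is named, with each barrier counted from the separated molecules. The blind forecast that the barriers would rise in the order path 1, path 2, path 3 and path 4 holds as far as the calculation tells them apart: in rising order of the barrier in electronic energy above the separated molecules at ωB97M-V/def2-TZVP//B3LYP-D3(BJ)/def2-SVP in the gas phase: path 1, 16.7 kcal/mol; path 2, 18.3 kcal/mol; path 4, 24.9 kcal/mol, and path 3, 25.4 kcal/mol, about the same.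

Taking the two paths that join C4 to C7, the barrier in electronic energy above the separated molecules at ωB97M-V/def2-TZVP//B3LYP-D3(BJ)/def2-SVP in the gas phase of path 2 lies 1.6 kcal/mol above that of path 1. Path 1 is favoured over path 2, of the paths computed. Across the two endo paths, the barrier in electronic energy above the separated molecules at ωB97M-V/def2-TZVP//B3LYP-D3(BJ)/def2-SVP in the gas phase of path 3 lies 8.7 kcal/mol above that of path 1.

The transition states come next, each with its ring of six reacting atoms. The bond orders are of Wiberg's kind, in the IAO basis and the charges are IAO charges, at B3LYP-D3(BJ)/def2-SVP. The transition state is early in all four paths. The two forming bonds have made 34% of their change in bond order on average at the transition state of path 2, and the two forming bonds have made 40% of their change in bond order on average at the transition state of path 4. The two forming bonds have made 39% of their change in bond order on average at the transition state of path 3, and the two forming bonds have made 34% of their change in bond order on average at the transition state of path 1.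

The computed structures show a synchronicity of 0.61 at the transition state of path 2 and a synchronicity of 0.89 at the transition state of path 4. Beside these stand a synchronicity of 0.85 at the transition state of path 3 and a synchronicity of 0.56 at the transition state of path 1. On the two paths that join C4 to C7, C4-C7 is further along than O8-C5 at the transition state of path 2, and C4-C7 is further along than O8-C5 at the transition state of path 1.

On the two carbons of the former double bond the calculation finds a charge of -0.20 e on C7 at the transition state of path 2 and a charge of 0.17 e on C5. These carbons carry a charge of 0.04 e on C5 at the transition state of path 4 and a charge of -0.05 e on C7. Next stand a charge of 0.05 e on C5 at the transition state of path 3 and a charge of -0.05 e on C7. Then come a charge of -0.19 e on C7 at the transition state of path 1 and a charge of 0.16 e on C5.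

The charge on O8, the atom that carries the carbonyl into the new ring, comes next. In rising order of the charge on O8 at the transition state: path 1, -0.51 e, and path 2, -0.50 e, about the same; path 3, -0.46 e, and path 4, -0.46 e, about the same. Does the charge on O8 go along with the barrier?

Among the four paths, in every pair that differs in both, the lower barrier in electronic energy above the separated molecules at ωB97M-V/def2-TZVP//B3LYP-D3(BJ)/def2-SVP in the gas phase goes with the more negative charge on O8 at the transition state; in one further pair the barrier differs though that charge does not.

Now the reaction energies. In rising order of the reaction energy in electronic energy between the separate, relaxed molecules of the two sides at ωB97M-V/def2-TZVP//B3LYP-D3(BJ)/def2-SVP in the gas phase: path 1, -34.2 kcal/mol; path 2, -31.4 kcal/mol; path 3, -29.6 kcal/mol, and path 4, -29.6 kcal/mol, about the same. Does the reaction energy go along with the barrier?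

Among the four paths, in every pair that differs in both, the lower barrier in electronic energy above the separated molecules at ωB97M-V/def2-TZVP//B3LYP-D3(BJ)/def2-SVP in the gas phase goes with the lower reaction energy between the separate, relaxed molecules of the two sides.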